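Notes to self on the ring opening `C=[C:8]1[N:9]=[C:1](N)[NH:2][CH2:5]1>>C=[C-:8]/[N:9]=[C:1](/N)[NH+:2]=[CH2:5]`. Start with what the drawing of `C=[C:8]1[N:9]=[C:1](N)[NH:2][CH2:5]1` shows. It is a five-membered ring. C8 carries an exocyclic methylene group and is bonded inside the ring to N9 and to the methylene carbon C5. C1 bears an amino group and sits between N9 and N2. N2 carries one hydrogen and is bonded to C5. The reactant has no formal charges.

In the product `C=[C-:8]/[N:9]=[C:1](/N)[NH+:2]=[CH2:5]` the chain is open. C5-C8 breaks, and that is the only bond that is cut. C5-N2 rises to a double bond, which puts a formal positive charge on N2, while C8 keeps its methylene group and is left with a formal negative charge. The amino group stays on C1 throughout. Charge separation appears in the drawing where there was none.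

The saddle point and the minima on both sides were optimised at B3LYP-D3(BJ)/def2-SVP; every other level here is a single point on those structures. Convention for everything below: energies are given in electronic energy at B3LYP-D3(BJ)/def2-SVP in the gas phase, unless something else is named, and a barrier is counted from the minimum at the reactant end of the path.

Questions to keep open while reading on. How high is the barrier for cutting one ring bond and making two formal charges? How does the number differ from one level to another? What does the dispersion term contribute?

Shifts come ahead of absolute values. On the dispersion term: at B3LYP-D3(BJ)/def2-SVP, in electronic energy, the D3(BJ) dispersion term moves the barrier, counted from the minimum at the reactant end of the path, by 0.1 kcal/mol, which counts as about the same. Then the other level, with another basis set as well: set against B3LYP-D3(BJ)/def2-SVP, ωB97M-V/def2-TZVP//B3LYP-D3(BJ)/def2-SVP raises the barrier, counted from the minimum at the reactant end of the path, by 9.4 kcal/mol, both in electronic energy in the gas phase.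

Now the barriers themselves, same order of levels. For this ring opening, the barrier in electronic energy above the minimum at the reactant end of the path in the gas phase, always with the saddle point and the minima on both sides as optimised at B3LYP-D3(BJ)/def2-SVP, comes to 65.1 kcal/mol at B3LYP-D3(BJ)/def2-SVP, 65.0 kcal/mol at B3LYP/def2-SVP and 74.5 kcal/mol at ωB97M-V/def2-TZVP.

Reaction energies get a paragraph of their own, same order again. Between ring and open chain the calculation finds a reaction energy in electronic energy between the minima at the two ends of the path at B3LYP-D3(BJ)/def2-SVP in the gas phase that comes to 60.8 kcal/mol. With the dispersion term left out there is a reaction energy in electronic energy between the minima at the two ends of the path at B3LYP/def2-SVP//B3LYP-D3(BJ)/def2-SVP in the gas phase that comes to 60.3 kcal/mol. The third entry is a reaction energy in electronic energy between the minima at the two ends of the path at ωB97M-V/def2-TZVP//B3LYP-D3(BJ)/def2-SVP in the gas phase that comes to 71.7 kcal/mol.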